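`[CH:7]#[N+:4][S-:6].C[C:3](C)=[CH:1]c1ccc(Cl)cc1>>C[C:3]1(C)[S:6][N:4]=[CH:7][C@H:1]1c1ccc(Cl)cc1`

`[CH:7]#[N+:4][S-:6].C[C:3](C)=[CH:1]c1c(F)c(F)c(F)c(F)c1F>>C[C:3]1(C)[S:6][N:4]=[CH:7][C@@H:1]1c1c(F)c(F)c(F)c(F)c1F`

Read from left to right, both reactions drawn here are of one class: each is a 1,3-dipolar cycloaddition of a nitrile sulfide to an alkene.

Both reactions share one nitrile sulfide, a linear chain running from C7, which bears a hydrogen atom, through N4 to S6, with a formal positive charge on N4 and a formal negative charge on S6. C7-N4 is drawn as a triple bond. Both alkenes also share one core: C1 and C3 are joined by a double bond, C3 bears two methyl groups, and C1 bears a hydrogen atom and an aromatic ring. In each reaction two bonds form, C7-C1 and S6-C3, and none breaks as drawn. C1-C3 drops to a single bond, and C7-N4 is drawn as a double bond in the product.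

The one group that is changed is the aromatic ring on C1, an atom that gains a bond. In the 4-chlorophenyl member, this ring carries one chlorine atom, opposite the ring carbon attached to C1. In the pentafluorophenyl member, fluorine atoms occupy all five remaining ring positions.

Each product is a neutral ring of five atoms: C3, S6, N4, C7 and C1. Sulfur and nitrogen remain neighbours, C3 keeps its two methyl groups, and C1, drawn as a stereocentre, keeps its aromatic ring beside C7.

Gaps of 1.0 kcal/mol or less are left uncalled; the zero of both barriers is the separated molecules; both kinds of energy are computed on one set of geometries, optimised at B3LYP-D3(BJ)/def2-SVP, with the harmonic frequencies from there; every barrier below is computed at B3LYP-D3(BJ)/def2-SVP in the gas phase; 298.15 K and 1 atm, ideal gas, are the conditions of the free energies; two freely moving molecules have become one body at the saddle point, which trades translation and rotation for vibration, and the free energy counts this trade where the electronic energy does not.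

For the 4-chlorophenyl member the barrier in electronic energy is 5.2 kcal/mol, for the pentafluorophenyl member it is 6.0 kcal/mol; with 0.8 kcal/mol between the two, the barriers are too close to call.

The barriers in free energy are 17.5 kcal/mol for the 4-chlorophenyl member and 18.6 kcal/mol for the pentafluorophenyl member: the two lie 1.1 kcal/mol apart, and the 4-chlorophenyl member has the lower barrier.

Going from electronic energy to free energy, the barrier of the 4-chlorophenyl member moves by +12.3 kcal/mol, that of the pentafluorophenyl member by +12.6 kcal/mol; with its sign, as the pentafluorophenyl member's barrier less the 4-chlorophenyl member's, the gap reads +0.8 kcal/mol and then +1.1 kcal/mol: a move of 0.3 kcal/mol.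

Across 522 counted pairs of 364 reactions in this class, the sizes of the moves have these medians: 13.0 kcal/mol for a barrier, 0.5 kcal/mol for a gap; for eight of ten gaps the move is 1.0 kcal/mol or less; among the 284 pairs with a called gap in electronic energy the order is the same in free energy for 229, the other way round for 1 and too close to call for 54; this pair is among those counted.

As for a further pair of this class, carry the gap over from electronic energy to free energy unchanged and allow 1.0 kcal/mol, which covers eight cases of ten; the barriers themselves move at least twice as far: 13.0 kcal/mol in the median against 0.5 kcal/mol; none of these numbers says how accurate the harmonic treatment is.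

For this pair the gap's move is 0.3 kcal/mol: within the 1.0 kcal/mol that covers eight cases of ten; and an order that cannot be called in electronic energy is called in free energy: the lower barrier is the 4-chlorophenyl member's.

How often such an estimate holds was counted on some computed cases of the class; for further cases it may hold less often.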